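Student: Which bonds change in `CCOC(=O)[C:7]1=[CH:6][CH2:2][S:1](=O)(=O)[CH2:5][CH:10]=[CH:3]1>>CCOC(=O)/[C:7]([CH:6]=[CH2:2])=[CH:3]/[CH:10]=[CH2:5].O=[S:1]=O`?

Tutor: The two bonds to break are C2-S1 and C5-S1. The step drawn here, read from left to right, is a cheletropic loss of sulfur dioxide from a 2,7-dihydrothiepine 1,1-dioxide to a hexa-1,3,5-triene whose middle double bond is cis along the chain. The reactant is a seven-membered ring in which S1, bearing two oxo oxygens, stands between the methylene carbons C2 and C5. C2 is bonded to C6, and C5 is bonded to C10. The ring's two carbon-carbon double bonds are C6-C7 and C3-C10, and the single bond C7-C3 joins them. The ethyl ester group stands on C7, two bonds from C2 and three bonds from C5. With S1 gone, C2-C6 rises to a double bond and C10-C5 rises to a double bond, which makes C2 and C5 the two methylene ends of the chain. C7-C3 rises to a double bond as well, while C6-C7 and C3-C10 each drop to a single bond. The chain of the triene runs C2, C6, C7, C3, C10, C5. The other product is sulfur dioxide, S1 with its two oxygen atoms.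

As its zero a barrier has the reactant at its lowest located minimum; the geometries are those optimised in the gas phase, and a solvent model enters by single-point energies on them; one level serves throughout, B3LYP-D3(BJ)/def2-SVP, and the energies are electronic. In the gas phase this step's barrier is 20.5 kcal/mol; in a conductor-like polarizable continuum model of toluene it is 21.4 kcal/mol: a change of +0.9 kcal/mol. Across the 137 steps counted in this class, this change of medium moves the barrier by +0.6 kcal/mol in the median; +0.1 kcal/mol to +0.8 kcal/mol covers eight of ten steps; this step, itself counted, lies above that span. With a further step of the class in view, add 0.6 kcal/mol to the value in the gas phase, and the result estimates that step's barrier in the conductor-like model of toluene; the margin on that is 0.5 kcal/mol, the farthest that the span runs from its median; the margin is as wide as the shift scatters in the class and says nothing of a model's accuracy; at 0.5 kcal/mol the margin is over half of the median's 0.6 kcal/mol: the rule says which way the barrier shifts rather than how far. Carried out on this step, the rule gives 20.5 kcal/mol plus 0.6 kcal/mol, that is 21.1 kcal/mol; the barrier computed in the conductor-like model of toluene is 21.4 kcal/mol, so that 0.3 kcal/mol lies between the two, inside the margin; had nothing been added, 0.9 kcal/mol would lie between the two; a step past the span's end nearer the median may still be inside the margin, which goes by the longer side. This step's gas-phase barrier is better taken from ωB97M-V/def2-TZVP, which on the same geometries gives 37.5 kcal/mol.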